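`CC(C)/[CH:8]=[S+:5]/[O-:7].c1coc([CH:2]=[CH2:3])c1>>CC(C)[C@@H:8]1[S:5][O:7][C@H:2](c2ccco2)[CH2:3]1`

`CC(C)/[CH:8]=[S+:5]/[O-:7].C1CC([CH:2]=[CH2:3])C1>>CC(C)[C@@H:8]1[S:5][O:7][C@H:2](C2CCC2)[CH2:3]1`

Read from left to right, both reactions drawn here are of one class: each is a 1,3-dipolar cycloaddition of a sulfine (a thiocarbonyl oxide) to an alkene.

The 2-furyl member and the cyclobutyl member start from the same sulfine. Its carbon C8 carries an isopropyl group and is double-bonded to S5, and S5 holds O7, with a formal plus charge on sulfur and a formal minus charge on oxygen. The partner in each member is an alkene with a double bond between C2 and C3, where C3 is the bare methylene end and C2 carries the one substituent.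

The bond changes are the same in both members. Two bonds form, C8-C3 and O7-C2, and no bond breaks as drawn. C8-S5 drops to a single bond, and C3-C2 drops to a single bond.

The one group that is changed sits directly on C2, an atom that takes a new bond. In the 2-furyl member it is a furan ring of five atoms, one of them oxygen, joined through the carbon beside that oxygen. In the cyclobutyl member it is a saturated ring of four carbons.

Each product is a saturated five-membered ring running C8, S5, O7, C2, C3 and back to C8. Sulfur and oxygen are neighbours in it, and C3 is the methylene link between C2 and C8.

Every barrier below is computed at B3LYP-D3(BJ)/def2-SVP in the gas phase; for either member a barrier is the height above the separated molecules; no lower barrier is named where the two lie within 1.0 kcal/mol; both kinds of energy are asked on one set of geometries, optimised at B3LYP-D3(BJ)/def2-SVP, with the harmonic frequencies from there; 298.15 K and 1 atm, ideal gas, are the conditions of the free energies; the free energy, unlike the electronic energy, counts that two separate molecules give up free motion to reach one saddle point.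

The barriers in electronic energy are 3.0 kcal/mol for the 2-furyl member and 6.7 kcal/mol for the cyclobutyl member; the gap is 3.7 kcal/mol, and the lower barrier is the 2-furyl member's.

In free energy the calculation gives 17.7 kcal/mol for the 2-furyl member and 21.1 kcal/mol for the cyclobutyl member; the gap is 3.4 kcal/mol, and the lower barrier is the 2-furyl member's.

The 2-furyl member's barrier moves by +14.7 kcal/mol from electronic energy to free energy, the cyclobutyl member's by +14.4 kcal/mol: the gap (the cyclobutyl member's barrier less the 2-furyl member's) goes from +3.7 kcal/mol to +3.4 kcal/mol and so moves by 0.3 kcal/mol.

For the 436 pairs counted in this class, which 356 reactions make up, the same change of the kind of energy moves a barrier by 14.8 kcal/mol in the median and a pair's gap by 0.4 kcal/mol, sizes without sign; eight of ten gaps move by 0.8 kcal/mol or less; the order that is called in electronic energy, in 297 pairs, stands in free energy in 245, is turned round in none and is too close to call in 52; this pair is one of those counted.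

For a further pair of this class, the estimate of the gap in free energy is the gap in electronic energy, to within 0.8 kcal/mol in eight cases of ten; a barrier by itself moves by 14.8 kcal/mol in the median, at least twice as far as a gap (0.4 kcal/mol); how true the harmonic treatment is lies outside these numbers.

Worked on this pair: a move of 0.3 kcal/mol, within the 0.8 kcal/mol that eight of ten keep; and the order stands: the lower barrier is the 2-furyl member's in electronic energy and in free energy.

How often such an estimate holds was counted on some computed cases of the class; for further cases it may hold less often.

A basis as small as def2-SVP describes oxidised sulfur poorly. Outside that comparison, on the same geometries, the more reliable ωB97M-V/def2-TZVP gives electronic barriers of 13.9 kcal/mol for the 2-furyl member and 17.7 kcal/mol for the cyclobutyl member.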